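Take the reaction as drawn and read off what stands on the reacting atoms: `CC(=O)[C:5]#[N+:2][O-:7].COC(=O)O[CH:4]=[CH2:3]>>COC(=O)O[C@H:4]1[C:5](C(C)=O)=[N:2][O:7][CH2:3]1`. What sits on C5? An acetyl group, joined through its carbonyl carbon, and so a carbon-oxygen double bond lies one atom from C5. C5 itself is triple-bonded to N2. N2 carries a formal plus charge, and O7, bonded to N2, carries a formal minus charge. And the other molecule? There C4 and C3 are joined by a double bond. C4 bears one hydrogen and an oxygen, and that oxygen belongs to a methyl carbonate group: behind it come a carbonyl carbon and then a methoxy group. C3 is a methylene end, with two hydrogens and nothing else. So the two carbons of the alkene differ: one carries the carbonate oxygen, the other carries hydrogens alone.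

The step drawn here, read from left to right, is a 1,3-dipolar cycloaddition of a nitrile oxide to an alkene.

Now, what happens between the labelled atoms? Two bonds form. C5-C4 is the new bond from the carbon of the nitrile oxide to the alkene carbon with the carbonate oxygen. O7-C3 is the new bond from the oxygen of the nitrile oxide to the methylene end. Which carbons end up as neighbours, then? The acetyl-bearing carbon meets the carbonate-bearing carbon, so the two substituted carbons sit side by side in the product. C5-N2 is drawn triple on the left and double on the right. C4-C3 drops to a single bond. Does anything leave? Nothing does: every atom of both molecules ends up in the one product, and the formal charges on N2 and O7 are gone from the drawing.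

Walk round the new ring of the product, `COC(=O)O[C@@H:4]1[CH2:3][O:7][N:2]=[C:5]1C(C)=O`: C4, C5, N2, O7, C3 and back to C4, five atoms as drawn. What does each ring atom carry? C5 keeps its acetyl group and is double-bonded to N2. C4 keeps the carbonate oxygen and its hydrogen, and it is drawn with a defined configuration. C3 is a methylene group, bonded to O7 and C4.

How far a bond has come means the share that it has made of its change in Wiberg bond order between the path's two ends; energies are electronic, at B3LYP-D3(BJ)/def2-SVP, in the gas phase, counted from the complex of the two partners. 19.5 kcal/mol up to the saddle point, -30.0 kcal/mol from end to end of the path. The saddle point has C5-C4 at 2.18 Å (bond order 0.33) and O7-C3 at 2.24 Å (bond order 0.26). 31%: so far, on the mean, the two forming bonds have come at the saddle point; over 1,461 steps of the class, computed alike, the median is 26%, and the middle eight tenths run from 21% to 31%: this step lies at the upper edge of that span, within a point of its end. These steps split at their median reaction energy, -34.6 kcal/mol: the more downhill half has its saddle points at a median of 24%, the other half at 29%: in this class the bonds have come less far at the saddle points of the more downhill steps; this step is of the less downhill half. Three classes, computed alike and ordered by their median reaction energies, each with that median and, behind it, the median of how far the bonds have come at its saddle points: this step's class, 1,461 steps: -34.6 kcal/mol, 26%; a ring closure of an alpha-diazoimine to a 1,2,3-triazole, 54 steps: -22.4 kcal/mol, 20%; a Chugaev elimination, 42 steps: +2.6 kcal/mol, 45%. On a next step of this step's class allow for 5 points to either side of the class's median: eight of ten or more of its steps lie within that; less far the more downhill that next step is. For steps of this kind the more reliable ωB97M-V/def2-TZVP puts the reaction energy about 10 kcal/mol lower than B3LYP-D3(BJ)/def2-SVP does, which would make it about -40 kcal/mol for this step. At ωB97M-V/def2-TZVP the median reaction energy for this step's class would be about -45 kcal/mol in place of -34.6 kcal/mol.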